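`CC(=O)[C:8]1=[CH:4][C@H:1](c2ccccc2)[S:9](=O)(=O)[CH2:6]1>>CC(=O)[C:8](/[CH:4]=[CH:1]/c1ccccc1)=[CH2:6].O=[S:9]=O`

`N#CC[C:8]1=[CH:4][C@H:1](c2ccccc2)[S:9](=O)(=O)[CH2:6]1>>N#CC[C:8](/[CH:4]=[CH:1]/c1ccccc1)=[CH2:6].O=[S:9]=O`

Taken from left to right as drawn, the one reaction is a cheletropic loss of sulfur dioxide from a 3-sulfolene to a diene and so is the other.

The single change between the two structures is the group on C8: an acetyl group in the acetyl member, a cyanomethyl group in the cyanomethyl member. The left-hand side of each reaction is one molecule, a five-membered ring that holds a sulfonyl unit and bears a phenyl group. Within that ring, S9 is bonded to C1 and to C6, C1 to C4, C4 to C8 by a double bond, and C8 to C6. The right-hand side of each reaction is two molecules: sulfur dioxide, which holds S9 and its two oxygen atoms, and an open-chain diene. The same bonds change in both members. C1-S9 and C6-S9 break, which opens the ring. C1-C4 rises to a double bond, C8-C6 rises to a double bond, and C4-C8 drops to a single bond. The changed group is bonded to C8 on both sides, so it sits on an atom whose bonds change: C8 is an end of both C4-C8 and C8-C6. C8 is next to C6, one of the two carbon atoms bonded to S9 on the left-hand side, and two bonds away from the other, C1. In the acetyl member the atom attached to C8 is the carbonyl carbon; in the cyanomethyl member it is a methylene carbon, with the cyano group one atom further off.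

Two reaction energies within 1.0 kcal/mol of each other are too close to call; otherwise the more negative one is named as the lower; the structures of reactants and products were optimised once, at B3LYP-D3(BJ)/def2-SVP, and their harmonic frequencies come from that level too; neither the level nor the medium changes: each number is a reaction energy at B3LYP-D3(BJ)/def2-SVP in the gas phase; both reaction energies are defined alike: the difference between the separate, relaxed molecules of the two sides, with the left-hand side subtracted; zero-point correction means adding, for each molecule, the energy that its harmonic vibrations keep at absolute zero. In electronic energy the acetyl member shows a reaction energy of 6.7 kcal/mol, the cyanomethyl member one of 3.8 kcal/mol; the difference comes to 2.9 kcal/mol, and the lower value belongs to the cyanomethyl member. Taken in the zero-point-corrected energy, the reaction energy is 3.8 kcal/mol in the acetyl member's case and 0.8 kcal/mol in the cyanomethyl member's, so that the cyanomethyl member lies 3.0 kcal/mol lower. On paper, the cyanomethyl member's reaction forwards and the acetyl member's backwards add up to an exchange, whose energy is the cyanomethyl member's reaction energy less the acetyl member's. The shifts from electronic energy to the zero-point-corrected energy are -2.9 kcal/mol (the acetyl member) and -3.0 kcal/mol (the cyanomethyl member); the difference reads -2.9 kcal/mol in electronic energy and -3.0 kcal/mol in the zero-point-corrected energy and so changes by 0.1 kcal/mol. Within the class (365 counted pairs from 285 reactions), the median sizes are 3.4 kcal/mol for the shift of a reaction energy and 0.1 kcal/mol for the change of a difference; in eight pairs out of ten the change stays at 0.3 kcal/mol or less; 269 pairs can be ranked in electronic energy, and in the zero-point-corrected energy the ranking is unchanged in 264, reversed in none and lost, as too close, in 5; this pair is part of that count. Looking ahead to the next pair of this class, the difference in the zero-point-corrected energy can be put equal to the one in electronic energy, a rule that is off by 0.3 kcal/mol or less eight times out of ten; of the 269 ranked pairs the ranking survives in 264; single reaction energies are shifted at least twice as much, 3.4 kcal/mol against 0.1 kcal/mol in the median; the counts compare one setting with the other and give no verdict on the harmonic treatment. This pair's own difference changes by 0.1 kcal/mol between the two settings, within the rule's 0.3 kcal/mol; in electronic energy as in the zero-point-corrected energy, the lower reaction energy belongs to the cyanomethyl member.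

How often such an estimate holds was counted on some computed cases of the class; for further cases it may hold less often.

On the same geometries the more reliable ωB97M-V/def2-TZVP gives electronic reaction energies of +16.3 kcal/mol for the acetyl member and +13.3 kcal/mol for the cyanomethyl member.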